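A: On seeing `C[CH:8](C)[C:9](=O)/[CH:2]=[C:5](/N)O` and `CC(C)[C@](N)(O)C=C=O`, the forecaster thought of an alkyl group that wanders from one end of a three-carbon unit to the other.

B: Let me read the atoms off the drawing. C8 bears two methyl groups and is bonded to the carbonyl carbon C9. C5 bears the amino group and the hydroxyl group. C2 lies between C9 and C5.

A: Yes. C8-C9 breaks and C8-C5 forms, and no hydrogen changes place. In the product C9 is the middle carbon of a cumulated unit, and C5 has four single bonds.

B: How did the forecaster get from there to a barrier?

A: The forecaster reasoned that such a shift of a saturated carbon would have no easy route. It pictured a bridged arrangement that should leave C8 partly bonded to both ends. The forecaster thought the two methyl groups on C8 would help somewhat. The forecaster argued that the amino and hydroxyl groups would make C5 a poor place for C8 to land. It reasoned that the product would give up the conjugation of the starting material, so the forecaster expected a very high barrier.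

B: And the geometry?

A: Both partial bonds were expected to be long. The forecaster reasoned that C5 would engage reluctantly, so the breaking bond should be the shorter of the two. The forecaster judged the two stretches to be alike in degree, so it expected a central transition state.

B: Then to the computed saddle point. What shape has it?

A: The reacting atoms C8, C9, C2 and C5 form a ring of four atoms, and the path runs in one stage. The mode that carries the molecule across has a single imaginary frequency of 488i cm-1.

B: Start with the new bond.

A: The optimised saddle point has a C8-C5 distance of 2.27 Å at the transition state, against a C8-C5 distance of 1.55 Å at the product end of the path. The blind forecast of 2.20 Å for C8-C5 at the transition state came out 0.07 Å too short, which counts as a hit.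

B: Now the bond that is given up.

A: It begins with a C8-C9 distance of 1.53 Å at the reactant end of the path, and the saddle point shows a C8-C9 distance of 2.14 Å at the transition state. On this length, the forecast of 2.10 Å for C8-C9 came out 0.04 Å too short, which counts as a hit.

B: How far have the two bonds come, counted by something other than distance?

A: A convention before that: by bond order is meant the Wiberg bond order in the IAO basis, by charge the IAO charge, at B3LYP-D3(BJ)/def2-SVP. The saddle point carries a C8-C5 bond order of 0.31 at the transition state and a C8-C9 bond order of 0.38. In terms of progress, C8-C5 has covered 32% of the way to its product bond order, and C8-C9 has covered 61% of the way to its product bond order.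

B: And the two bonds of the backbone?

A: There the calculation finds a C9-C2 bond order of 1.54 and a C5-C2 bond order of 1.03.

B: What of the average over the forming and breaking pair?

A: On average the two forming and breaking bonds stand at 46% of their change in bond order. As to where the saddle point lies along the path, the blind forecast that the transition state would be central holds: this is a central transition state.

B: That leaves the energies. State the convention.

A: Here energies are given in electronic energy at ωB97M-V/def2-TZVP//B3LYP-D3(BJ)/def2-SVP in the gas phase, unless something else is named, and a barrier is counted from the minimum at the reactant end of the path. Between the two ends the calculation gives a reaction energy of 12.1 kcal/mol in electronic energy between the minima at the two ends of the path at ωB97M-V/def2-TZVP//B3LYP-D3(BJ)/def2-SVP in the gas phase.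

B: How high is the climb at the level of the geometry?

A: That level yields a barrier in electronic energy above the minimum at the reactant end of the path at B3LYP-D3(BJ)/def2-SVP in the gas phase that comes to 69.7 kcal/mol. A second functional gives a barrier in electronic energy above the minimum at the reactant end of the path at M06-2X/def2-TZVP//B3LYP-D3(BJ)/def2-SVP in the gas phase that comes to 74.0 kcal/mol.

B: And the reference value?

A: The saddle point stands at a barrier in electronic energy above the minimum at the reactant end of the path at ωB97M-V/def2-TZVP//B3LYP-D3(BJ)/def2-SVP in the gas phase that comes to 73.1 kcal/mol. The blind forecast of 58.0 kcal/mol for the barrier in electronic energy above the minimum at the reactant end of the path at ωB97M-V/def2-TZVP//B3LYP-D3(BJ)/def2-SVP in the gas phase came out 15.1 kcal/mol too low.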